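The bonds to break in `Brc1ccc([C:7]2(c3ccc(Br)cc3)[N:5]=[N:4][CH2:9][S:6]2)cc1>>Brc1ccc([C-:7](c2ccc(Br)cc2)[S+:6]=[CH2:9])cc1.[N:5]#[N:4]` are C9-N4 and N5-C7, and two bonds among the same atoms change their drawn order. The step drawn here, read from left to right, is a loss of dinitrogen from a 2,5-dihydro-1,3,4-thiadiazole to a reactive thiocarbonyl ylide, which goes on to a thiirane in the Barton-Kellogg olefination. The left side is a single molecule built on a five-membered ring of one sulfur, two nitrogens and two carbons. N4 and N5 are the two nitrogens, joined by a double bond. C7 is the ring carbon that bears two para-bromophenyl groups, and C9 is the ring carbon that bears two hydrogens, a methylene end. No atom on this side has a formal charge. The right side is two separate molecules. Once C9-N4 and N5-C7 are broken, N4 and N5 stand apart from the other ring atoms as a unit of their own. N4-N5 rises to a triple bond, and this pair is the nitrogen molecule, with nothing else attached. The other product is the ylide, which holds the remaining three ring atoms, C7, S6 and C9, in an open chain. C9-S6 rises to a double bond. The ylide carries two formal charges, plus on S6 and minus on C7, and the whole molecule is neutral. The class is one in which one molecule becomes two; both reaction energies are taken between the separate, relaxed molecules of the two sides, the reactant side's energy being taken off the product side's; everything here is at B3LYP-D3(BJ)/def2-SVP in the gas phase, the geometries and harmonic frequencies too. This step has an electronic reaction energy of 2.8 kcal/mol; with zero-point energy it stands at -1.7 kcal/mol: a correction of -4.5 kcal/mol. Every vibration keeps some energy even at absolute zero, its zero-point energy; one molecule ends as two, so some vibrations have turned into free motion, and the product side holds less zero-point energy. Class aside, over 8,144 computed steps in which one molecule becomes two, none larger than 24 non-hydrogen atoms, the middle one of the corrections is -3.8 kcal/mol; four in five stay between -5.0 kcal/mol and -2.4 kcal/mol; for any such step of a class not counted here: take 3.8 kcal/mol off its electronic reaction energy; margin 1.4 kcal/mol. Narrowed to this class (31 counted steps) the median correction is -4.5 kcal/mol and four in five fall between -5.0 kcal/mol and -4.2 kcal/mol; this step's own correction lies inside that range. With the class known, take 4.5 kcal/mol off a further step's electronic reaction energy to get the one with zero-point energy, with a margin of 0.5 kcal/mol, as far as that range reaches from the median; the margins told here describe the correction's spread, not the reaction energy's accuracy. For this step the coarser estimate is -1.0 kcal/mol, the computed value -1.7 kcal/mol: 0.7 kcal/mol away, inside the coarser rule's margin of 1.4 kcal/mol. The class's rule on this step: 2.8 kcal/mol less 4.5 kcal/mol gives -1.7 kcal/mol, which is the computed value to the tenth; on this step the class's rule is the closer of the two. This step's electronic reaction energy is better taken from ωB97M-V/def2-TZVP, which on the same geometries gives +0.3 kcal/mol.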